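`F/[CH:9]=[CH:4]\[CH:2]=[CH:5]/[CH:3]=[CH2:7]>>F[C@@H:9]1[CH2:7][CH:3]=[CH:5][CH:2]=[CH:4]1`

`Cl/[CH:9]=[CH:4]\[CH:2]=[CH:5]/[CH:3]=[CH2:7]>>Cl[C@@H:9]1[CH2:7][CH:3]=[CH:5][CH:2]=[CH:4]1`

Each of the two reactions drawn here, read from left to right, is a 6 pi electrocyclic ring closure.

The two structures differ at one position: the group on C9 is fluorine in the fluoro member and chlorine in the chloro member. Each reactant is an open-chain triene, a six-carbon chain running C9, C4, C2, C5, C3, C7, with double bonds at C4-C9, C5-C2 and C7-C3 and a methylene end at C7. The bond changes are the same in both members: the two chain ends join as C7-C9 forms, and no bond breaks. C3-C5 and C2-C4 each rise to a double bond, while C7-C3, C5-C2 and C4-C9 each drop to a single bond. The halogen stands directly on C9, an atom that gains a bond. Each product is a cyclohexadiene, a six-membered carbon ring with two double bonds. In it, C9 is a saturated ring carbon bearing the halogen and one hydrogen, bonded to the ring methylene C7.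

The numbers compared are electronic energies in the gas phase; both levels use one set of geometries, optimised at B3LYP-D3(BJ)/def2-SVP; for either member a barrier is the height above the reactant at its lowest located minimum; a gap is called only where it is larger than 1.0 kcal/mol.

The fluoro member's barrier stands at 31.3 kcal/mol and the chloro member's at 34.8 kcal/mol at B3LYP-D3(BJ)/def2-SVP, a gap of 3.5 kcal/mol with the fluoro member as the lower.

At ωB97M-V/def2-TZVP, the fluoro member has a barrier of 33.0 kcal/mol and the chloro member one of 36.7 kcal/mol, a gap of 3.7 kcal/mol with the fluoro member as the lower.

The barriers move by +1.7 kcal/mol for the fluoro member and by +1.9 kcal/mol for the chloro member between B3LYP-D3(BJ)/def2-SVP and ωB97M-V/def2-TZVP; the chloro member's barrier less the fluoro member's makes a gap of +3.5 kcal/mol before the change and of +3.7 kcal/mol after, a move of 0.2 kcal/mol.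

Over 108 counted pairs, made of 88 reactions of this class, a gap moves by 0.7 kcal/mol in the median where a barrier moves by 2.4 kcal/mol (sizes alone), and by 1.4 kcal/mol or less in eight pairs of ten; among the 74 pairs with a called gap at B3LYP-D3(BJ)/def2-SVP the order is the same at ωB97M-V/def2-TZVP for 47, the other way round for none and too close to call for 27; this pair is one of those counted.

Turning to a further pair of the class, the gap at ωB97M-V/def2-TZVP is usually found within 1.4 kcal/mol of the gap at B3LYP-D3(BJ)/def2-SVP; a single barrier is another matter: its median move, 2.4 kcal/mol, is at least twice the gap's, 0.7 kcal/mol; the 1.4 kcal/mol comes from the spread of the gaps' moves and says nothing of the error of either level.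

For this pair the gap's move is 0.2 kcal/mol: within the 1.4 kcal/mol that covers eight cases of ten; the fluoro member has the lower barrier at B3LYP-D3(BJ)/def2-SVP and at ωB97M-V/def2-TZVP alike: the order holds.

How often such an estimate holds was counted on some computed cases of the class; for further cases it may hold less often.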